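`CC(C)(C)/[CH:2]=[N+:8](/C)[O-:7].FC(F)(F)[CH:4]=[CH2:3]`

On one partner, C2 carries a tert-butyl group and is double-bonded to N8, which bears a methyl group, a positive formal charge and O7 with its negative formal charge. On the other partner, C4 carries a trifluoromethyl group and is double-bonded to the methylene end C3. The reaction as drawn is `CC(C)(C)/[CH:2]=[N+:8](/C)[O-:7].FC(F)(F)[CH:4]=[CH2:3]>>CC(C)(C)[C@H:2]1[N:8](C)[O:7][C@@H:4](C(F)(F)F)[CH2:3]1`. The step drawn here, read from left to right, is a 1,3-dipolar cycloaddition of a nitrone to an alkene. The new bonds C2-C3 and O7-C4 form in this step and close a five-membered ring of C2, C3, C4, O7 and N8. C2-N8 drops to a single bond, and C3-C4 drops to a single bond. The product carries the tert-butyl group on C2, the methyl group on N8 and the trifluoromethyl group on C4, next to O7.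

The forecaster reasoned that the trifluoromethyl group would lower the frontier orbitals of the alkene. That alkene should then be a reasonable partner for the oxygen end of the nitrone. The tert-butyl group on C2 was expected to slow approach at C2 and push the barrier upward. For the overall change, the forecaster reasoned that two pi bonds would be traded for two sigma bonds. The loss of the nitrone's delocalization should temper the energy released, and the forecaster expected a clearly downhill step.

How high does the saddle point stand? Throughout, unless something else is named, barriers are counted from the separated molecules and given in electronic energy, in the gas phase, at ωB97M-V/def2-TZVP//B3LYP-D3(BJ)/def2-SVP. The calculation gives a barrier of 16.6 kcal/mol at ωB97M-V/def2-TZVP//B3LYP-D3(BJ)/def2-SVP in the gas phase, in electronic energy, above the separated molecules. The blind forecast of 16.0 kcal/mol for the barrier in electronic energy above the separated molecules at ωB97M-V/def2-TZVP//B3LYP-D3(BJ)/def2-SVP in the gas phase was 0.6 kcal/mol too low, which counts as a hit.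

The same saddle point can be counted in other kinds of energy. Next comes a barrier of 18.0 kcal/mol at ωB97M-V/def2-TZVP//B3LYP-D3(BJ)/def2-SVP in the gas phase, in electronic energy with zero-point energy, above the separated molecules. The enthalpy of activation is the enthalpy of the saddle point minus that of the separated molecules. Its value here is a barrier of 17.4 kcal/mol at ωB97M-V/def2-TZVP//B3LYP-D3(BJ)/def2-SVP in the gas phase, in enthalpy, above the separated molecules. Free energy opens with a barrier of 31.1 kcal/mol at ωB97M-V/def2-TZVP//B3LYP-D3(BJ)/def2-SVP in the gas phase, in free energy (harmonic, 1 atm), above the separated molecules. The treatment of the low modes and a change of standard state lead to a barrier of 30.1 kcal/mol at ωB97M-V/def2-TZVP//B3LYP-D3(BJ)/def2-SVP in the gas phase, in free energy (low modes after Grimme, 1 M), above the separated molecules.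

Turning to the method, with the saddle point and the minima on both sides kept as optimised at B3LYP-D3(BJ)/def2-SVP, the barrier in electronic energy above the separated molecules in the gas phase comes to 10.2 kcal/mol at B3LYP-D3(BJ)/def2-SVP, 16.6 kcal/mol at B3LYP-D3(BJ)/def2-TZVP, 15.2 kcal/mol at M06-2X/6-311+G(d,p), 14.8 kcal/mol at PBE0-D3(BJ)/def2-TZVP and 16.6 kcal/mol at ωB97M-V/def2-TZVP.

Solvent enters last: the barrier, counted from the separated molecules, rises by 1.5 kcal/mol on the way from the gas phase into a conductor-like polarizable continuum model of acetonitrile, at B3LYP-D3(BJ)/def2-SVP, in electronic energy.

The path leads on to the product. The step ends at a -30.1 kcal/mol reaction energy at ωB97M-V/def2-TZVP//B3LYP-D3(BJ)/def2-SVP in the gas phase, in electronic energy, between the minima at the two ends of the path. The separate molecules give a -34.6 kcal/mol reaction energy at ωB97M-V/def2-TZVP//B3LYP-D3(BJ)/def2-SVP in the gas phase, in electronic energy, between the separate, relaxed molecules of the two sides. The blind forecast of -26.0 kcal/mol for the reaction energy in electronic energy between the separate, relaxed molecules of the two sides at ωB97M-V/def2-TZVP//B3LYP-D3(BJ)/def2-SVP in the gas phase was 8.6 kcal/mol too high.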